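`C1=NC[C@H:5]([CH3:1])[O:9]1`

The bonds that have to be made and broken run between C1, C5 and H5 in this reaction: `C1=NC[C@H:5]([CH3:1])[O:9]1>>C1=NC[C-:5]=[O+:9]1.[CH4:1]`. Its class: steps of two public data sets, computed anew, in which bonds between the same elements form, break and change their order in the same pattern. The reactant `[CH3:1][C@H:5]1CN=C[O:9]1` has a five-membered ring holding O9, C5, a methylene carbon, a nitrogen and a ring carbon that bears one hydrogen, with a double bond from that carbon to the nitrogen and a single bond from it back to O9. C5 is the reacting ring carbon. It holds four neighbours as drawn: O9, the ring methylene carbon, H5 and C1, the carbon of a methyl group with three hydrogens of its own. C5 is a stereocentre in the drawing, and no atom of the reactant carries a formal charge. C5-H5 breaks. C1-C5 breaks as well, in the same step. C1-H5 forms, and C1 then has four hydrogens: this is methane, `[CH4:1]`. C5-O9 rises to a double bond. At the saddle point C1, H5 and C5 form a three-membered ring, and C5-O9 lies outside it. The other product, `[C-:5]1=[O+:9]C=NC1`, keeps the five-membered ring; new in it is the double bond between C5 and O9, with a formal negative charge on C5, which now bears no hydrogen and no methyl group, and a formal positive charge on O9. The ring methylene carbon, the nitrogen and the carbon-nitrogen double bond are drawn the same on both sides. The geometries come from B3LYP-D3(BJ)/def2-SVP; the barriers, electronic energies in the gas phase, count from the minimum at the reactant end of the path. From M06-2X/def2-TZVP to ωB97M-V/def2-TZVP this step's barrier goes from 90.7 kcal/mol to 90.1 kcal/mol: by -0.6 kcal/mol. The class's own record, 223 steps computed alike: a median move of -0.8 kcal/mol, eight of ten from -2.2 kcal/mol to -0.2 kcal/mol: this step lies inside that span. Add the class's median to a barrier at M06-2X/def2-TZVP: in eight of ten or more of these steps the sum lay within 1.4 kcal/mol of the barrier at ωB97M-V/def2-TZVP; on a next step of the class allow for as much. For this step the sum is 89.9 kcal/mol and the barrier at ωB97M-V/def2-TZVP 90.1 kcal/mol: 0.2 kcal/mol apart, within the allowance; with nothing added the two barriers lie 0.6 kcal/mol apart; this step is one of the 223 steps counted.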